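Look at the drawings with me, and keep your eye on the groups around the reacting atoms. Here are the two reactions: the methoxy member, `C[c:3]1[n:4][n:2][cH:10][n:6][n:11]1.CO/[CH:7]=[CH:8]/C#N>>CO[C@H:7]1[C@:3]2(C)[N:4]=[N:2][C@@H:10]([N:6]=[N:11]2)[C@@H:8]1C#N`, and the trifluoromethyl member, `C[c:3]1[n:4][n:2][cH:10][n:6][n:11]1.N#C/[CH:8]=[CH:7]/C(F)(F)F>>C[C@@:3]12[N:4]=[N:2][C@@H:10]([N:6]=[N:11]1)[C@H:8](C#N)[C@H:7]2C(F)(F)F`. What sits where? The ring `C[c:3]1[n:4][n:2][cH:10][n:6][n:11]1` is the same in both, with a methyl group on C3 and a hydrogen on C10. The alkene has a cyano group on C8 in both members, right next to the site of the change. The one change sits on C7, an atom that gains a bond: a methoxy group in one member, a trifluoromethyl group in the other. In both members two bonds form, C3-C7 and C10-C8. You can read all of this without any calculation.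

What would you forecast from these drawings alone? The forecaster reasoned that the nitrogen-rich ring would take electron density from the alkene. The methoxy oxygen was thought to push a lone pair into the double bond. The forecaster thought that the trifluoromethyl and cyano groups would both draw density away. The methoxy member should then have the lower barrier, and the forecaster also guessed a size for the gap.

Now the energies. Unless something else is named, an energy here is an electronic energy at ωB97M-V/def2-TZVP on geometries from B3LYP-D3(BJ)/def2-SVP in the gas phase and a barrier is counted from the separated molecules. On the two members' barriers: the blind forecast that the methoxy member would have the lower barrier does not hold: the barrier in electronic energy above the separated molecules at ωB97M-V/def2-TZVP//B3LYP-D3(BJ)/def2-SVP in the gas phase for the methoxy member, 22.9 kcal/mol, is higher than that for the trifluoromethyl member, 21.3 kcal/mol. The blind forecast of 7.0 kcal/mol for the gap by which the methoxy member would lie below the other, both barriers taken in electronic energy above the separated molecules at ωB97M-V/def2-TZVP//B3LYP-D3(BJ)/def2-SVP in the gas phase, came out 8.6 kcal/mol too large. Go from one member to the other and the barrier in electronic energy above the separated molecules at ωB97M-V/def2-TZVP//B3LYP-D3(BJ)/def2-SVP in the gas phase of the methoxy member lies 1.6 kcal/mol above that of the trifluoromethyl member. For comparison, the barrier in electronic energy above the separated molecules at B3LYP-D3(BJ)/def2-SVP in the gas phase for the methoxy member, 18.2 kcal/mol, is higher than that for the trifluoromethyl member, 16.7 kcal/mol.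

What does each transition state do with the two new bonds? To compare them, you need one measure. By bond order is meant the Wiberg bond order in the IAO basis, at B3LYP-D3(BJ)/def2-SVP. Start at C7, where the change sits: C3-C7 has made 36% of its change in bond order at the transition state of the methoxy member, and C3-C7 has made 41% of its change in bond order at the transition state of the trifluoromethyl member. Then take C10-C8 in both members: the share of its change in bond order that C10-C8 has made at the transition state of the trifluoromethyl member, 40%, is smaller than that at the transition state of the methoxy member, 52%. Within the trifluoromethyl member, C3-C7 and C10-C8 are about equally far along at the transition state of the trifluoromethyl member.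

How evenly do the two bonds change? The synchronicity at the transition state of the methoxy member, 0.81, is smaller than that at the transition state of the trifluoromethyl member, 0.99. And the two bonds on average? The mean share of their change in bond order that the two forming bonds have made at the transition state of the trifluoromethyl member, 41%, and that at the transition state of the methoxy member, 44%, are about the same. Where on the path does each saddle point stand? The transition state is central in both members. And where does each reaction end? The reaction energy in electronic energy between the separate, relaxed molecules of the two sides at ωB97M-V/def2-TZVP//B3LYP-D3(BJ)/def2-SVP in the gas phase for the trifluoromethyl member, -20.8 kcal/mol, is lower than that for the methoxy member, -13.8 kcal/mol.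

Does the share of change in C10-C8 go along with the barrier in this pair?

In this pair the lower barrier in electronic energy above the separated molecules at ωB97M-V/def2-TZVP//B3LYP-D3(BJ)/def2-SVP in the gas phase goes with the smaller share of its change in bond order that C10-C8 has made at the transition state.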